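Take only what the drawing offers: `c1c(Cl)cc(cc1)Cc1n(Cc2ccccc2)c2c(c1C(=O)OCC)[c:6]c(c1ccccc21)OC[CH:1]=[CH2:3]>>c1ccccc1Cn1c(Cc2cccc(c2)Cl)c(C(OCC)=O)c2[c:6]3c(OC[C@@H:1]3[CH2:3])c3c(cccc3)c12`. C6 is a ring carbon that carries no hydrogen. One of its ring neighbours bears the oxygen of the allyl ether. The other is a fusion carbon bonded to the ring carbon that carries the ethyl ester group. On the oxygen sits a methylene, then C1, the internal alkene carbon, and C3, the terminal one. What must change? C1-C6 forms, and C3-C1 becomes a single bond.

The step is a closure of a five-membered ring by an aryl radical at an allyl group.

The forecaster reasoned that aryl radicals were very reactive, and that the transition state should be early. The forming bond would then be long there. The tether should hold the alkene close to the radical orbital, but freezing its rotations would add a penalty to the free energy barrier. The ester group might raise the barrier a little, though the forecaster judged that contact mild.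

Those are arguments, so what do the structures at the saddle point say? The transition state has C1-C6 at 2.33 Å in the transition state, set beside C1-C6 measuring 1.52 Å at the path's product end. On the length of the forming bond, the blind forecast of 2.30 Å for C1-C6 in the transition state came out 0.03 Å too short. What of the alkene bond? The computation gives C3-C1 measuring 1.32 Å at the reactant end, C3-C1 at 1.34 Å at the transition state and C3-C1 at 1.49 Å at the product end.

How large is the barrier? For the energies, counting starts at the path's first minimum, in gas-phase free energy (low modes treated after Grimme, 1 atm and 298 K). The source of energies and structures is the neural network potential OrbMol v2. The climb comes out as a 3.7 kcal/mol barrier. The blind forecast of 6.0 kcal/mol for the barrier lay 2.3 kcal/mol too high. And the balance of the whole step? The calculation puts it at a -31.8 kcal/mol reaction energy, from the first minimum to the last. One initial conformer underlies the barrier. The potential approximates ωB97M-V with def2-TZVPD.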